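What becomes of these two molecules when they react, and how high is the barrier of the step?

Start with what the drawing puts on and next to the reacting atoms: `CC(=O)[C:5]#[N+:6][O-:1].COC(=O)O[CH:7]=[CH2:8]>>COC(=O)O[C@H:7]1[O:1][N:6]=[C:5](C(C)=O)[CH2:8]1`. As drawn, from left to right, this step is a 1,3-dipolar cycloaddition of a nitrile oxide to an alkene.

The nitrile oxide `CC(=O)[C:5]#[N+:6][O-:1]` offers a chain of three reacting atoms: C5, N6 and O1. C5 carries an acetyl group, whose carbonyl carbon is bonded straight to it, and C5 has a triple bond to N6. N6 bears the formal positive charge. O1, at the other end of the chain, bears the formal negative charge and has N6 as its one neighbour.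

The alkene `[CH2:8]=[CH:7]OC(=O)OC` is methyl vinyl carbonate, and its double bond joins C7 and C8. C7 bears one hydrogen and an oxygen atom of the carbonate group, and that oxygen leads on to the carbonyl carbon and the methoxy group. C8 is a methylene end with two hydrogens.

Which atoms meet? The labels pair C5 with C8 and O1 with C7, so two bonds form: C5-C8 and O1-C7. The C8-C7 bond drops to a single bond, and C5-N6 drops to a double bond. At the saddle point the reacting atoms form a ring of five atoms.

The product `COC(=O)O[C@@H:7]1[CH2:8][C:5](C(C)=O)=[N:6][O:1]1` holds a new five-membered ring of O1, N6, C5, C8 and C7, and it is drawn without formal charges. C5 keeps its acetyl group, and C7, drawn as a stereocentre, now bears both O1 and the carbonate oxygen.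

Barriers from the separated molecules, in electronic energy, in the gas phase, on geometries optimised at B3LYP-D3(BJ)/def2-SVP. +2.9 kcal/mol: by so much this step's barrier moves from B3LYP-D3(BJ)/def2-SVP, 5.9 kcal/mol, to B3LYP-D3(BJ)/def2-TZVP, 8.8 kcal/mol. In its class, 1,453 steps computed alike, the same change comes to +2.9 kcal/mol in the median and to between +2.1 kcal/mol and +4.0 kcal/mol in eight of ten: this step lies inside that span. The barrier at B3LYP-D3(BJ)/def2-SVP with the class's median added came within 1.1 kcal/mol of the barrier at B3LYP-D3(BJ)/def2-TZVP in eight of ten or more of these steps: allow for as much on a next step of the class. For this step too the sum came within the allowance: 8.8 kcal/mol, 0.0 kcal/mol from its barrier at B3LYP-D3(BJ)/def2-TZVP.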